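`Cl[C:1]([CH:9]=[CH2:3])=[CH2:4].c1coc(C[CH:7]=[O:2])c1`

I start with the ring of six atoms in which the bonds change: C3, C9, C1 and C4 from the chlorinated compound, C7 and O2 from the aldehyde. Here is the step as drawn: `Cl[C:1]([CH:9]=[CH2:3])=[CH2:4].c1coc(C[CH:7]=[O:2])c1>>Cl[C:1]1=[CH:9][CH2:3][C@@H:7](Cc2ccco2)[O:2][CH2:4]1`. The step drawn here, read from left to right, is a hetero-Diels-Alder reaction of a diene with a heterodienophile.

I read the bonds off the two sides. C3-C7 forms and C4-O2 forms, and these two new bonds close the ring. C9-C1 rises to a double bond. C3-C9 drops to a single bond, C1-C4 drops to a single bond, and C7-O2 drops to a single bond. The chlorine stays on C1, and the furan ring with its methylene link rides along on C7.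

Now I want the height of the saddle point between the two sides. How high is it? Does that number stay put when I change the kind of energy? How far does it move with the level of theory, and with a solvent continuum? Where does the step end? I commit to one convention before I quote anything. Unless something else is named, an energy here is an electronic energy at ωB97M-V/def2-TZVP on geometries from B3LYP-D3(BJ)/def2-SVP in the gas phase and a barrier is counted from the separated molecules.

The calculation finds a barrier that comes to 24.7 kcal/mol above the separated molecules, in electronic energy at ωB97M-V/def2-TZVP//B3LYP-D3(BJ)/def2-SVP in the gas phase. That is my reference.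

Now the kind of energy, one step at a time. Zero-point energy comes in next, and I write down a barrier that comes to 26.9 kcal/mol above the separated molecules, in electronic energy with zero-point energy at ωB97M-V/def2-TZVP//B3LYP-D3(BJ)/def2-SVP in the gas phase. Enthalpy is the following entry, with a barrier that comes to 25.9 kcal/mol above the separated molecules, in enthalpy at ωB97M-V/def2-TZVP//B3LYP-D3(BJ)/def2-SVP in the gas phase.

The free energy of activation is the difference in Gibbs free energy between the saddle point and the separated reactants in their standard state. With harmonic modes I get a barrier that comes to 41.1 kcal/mol above the separated molecules, in free energy (harmonic, 1 atm) at ωB97M-V/def2-TZVP//B3LYP-D3(BJ)/def2-SVP in the gas phase. With low modes after Grimme I get a barrier that comes to 41.5 kcal/mol above the separated molecules, in free energy (low modes after Grimme, 1 atm) at ωB97M-V/def2-TZVP//B3LYP-D3(BJ)/def2-SVP in the gas phase. The standard state is the last switch. Harmonic modes there yield a barrier that comes to 39.2 kcal/mol above the separated molecules, in free energy (harmonic, 1 M) at ωB97M-V/def2-TZVP//B3LYP-D3(BJ)/def2-SVP in the gas phase. Low modes after Grimme there yield a barrier that comes to 39.6 kcal/mol above the separated molecules, in free energy (low modes after Grimme, 1 M) at ωB97M-V/def2-TZVP//B3LYP-D3(BJ)/def2-SVP in the gas phase.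

Now I hold the geometries fixed and change the level. On the geometries optimised at B3LYP-D3(BJ)/def2-SVP, the saddle point's and those of the minima on both sides, the barrier in electronic energy above the separated molecules in the gas phase comes to 18.6 kcal/mol at B3LYP-D3(BJ)/def2-SVP, 22.5 kcal/mol at B3LYP-D3(BJ)/def2-TZVP, 20.2 kcal/mol at PBE0-D3(BJ)/def2-TZVP, 24.1 kcal/mol at ωB97X-D/6-311+G(d,p) and 24.7 kcal/mol at ωB97M-V/def2-TZVP. I want each shift against the level of the geometries themselves. For the first comparison, in electronic energy in the gas phase, the change from B3LYP-D3(BJ)/def2-SVP to B3LYP-D3(BJ)/def2-TZVP//B3LYP-D3(BJ)/def2-SVP raises the barrier, counted from the separated molecules, by 3.9 kcal/mol. For the second, in electronic energy in the gas phase, the change from B3LYP-D3(BJ)/def2-SVP to PBE0-D3(BJ)/def2-TZVP//B3LYP-D3(BJ)/def2-SVP raises the barrier, counted from the separated molecules, by 1.6 kcal/mol. For the third, in electronic energy in the gas phase, the change from B3LYP-D3(BJ)/def2-SVP to ωB97X-D/6-311+G(d,p)//B3LYP-D3(BJ)/def2-SVP raises the barrier, counted from the separated molecules, by 5.5 kcal/mol.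

Solvent comes last. I begin with one solvent and its two models. Under the first model, going from the gas phase to a conductor-like polarizable continuum model of acetonitrile at B3LYP-D3(BJ)/def2-SVP, in electronic energy, raises the barrier, counted from the separated molecules, by 1.6 kcal/mol. Under the second model, going from the gas phase to the SMD (solvation model based on density) continuum model of acetonitrile at B3LYP-D3(BJ)/def2-SVP, in electronic energy, raises the barrier, counted from the separated molecules, by 1.3 kcal/mol. Now the other solvent, again under both models. Under the first model, going from the gas phase to a conductor-like polarizable continuum model of toluene at B3LYP-D3(BJ)/def2-SVP, in electronic energy, moves the barrier, counted from the separated molecules, by 0.9 kcal/mol: the two values count as about the same. Under the second model, going from the gas phase to the SMD (solvation model based on density) continuum model of toluene at B3LYP-D3(BJ)/def2-SVP, in electronic energy, moves the barrier, counted from the separated molecules, by 0.9 kcal/mol: the two values count as about the same.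

Where does the step lead? The path has a reaction energy that comes to -23.4 kcal/mol between the minima at the two ends of the path, in electronic energy at B3LYP-D3(BJ)/def2-SVP in the gas phase. The step has a reaction energy that comes to -24.7 kcal/mol between the minima at the two ends of the path, in electronic energy at ωB97M-V/def2-TZVP//B3LYP-D3(BJ)/def2-SVP in the gas phase.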